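`C[N:4]=[C:10]=[N:1]c1cccnc1.[O:3]=[CH:6][OH:2]`

The bonds to make and break are N1-H2, C10-O3 and O2-H2, all in this reaction: `C[N:4]=[C:10]=[N:1]c1cccnc1.[O:3]=[CH:6][OH:2]>>C/[N:4]=[C:10](/[NH:1]c1cccnc1)[O:3][CH:6]=[O:2]`. As drawn, from left to right, this step is an addition of a carboxylic acid to a carbodiimide over a ring of six, giving the O-acylisourea.

On the left stand two molecules. The carbodiimide `C[N:4]=[C:10]=[N:1]c1cccnc1` has C10 between two nitrogens, with a double bond to N4 and a double bond to N1. N4 carries a methyl group. N1 carries a pyridine ring, joined through the carbon next but one to the ring nitrogen. The acid `[O:3]=[CH:6][OH:2]` is formic acid: C6 bears one hydrogen, a double bond to O3 and a single bond to O2, and O2 bears H2. On the right stands one molecule, `C/[N:4]=[C:10](/[NH:1]c1cccnc1)[O:3][CH:6]=[O:2]`, built from all the atoms of the two on the left. O2-H2 is gone and N1-H2 is new: H2 passes from O2 to N1. C10-O3 is the second new bond, and it ties the acid to the carbodiimide carbon. N1-C10 drops to a single bond. O3-C6 drops to a single bond, and C6-O2 rises to a double bond. In the product, C10 has three partners, N4, N1 and O3, and N1 bears the pyridine ring, the former H2 and C10. O3 links C10 to the formyl group, which is C6 with O2.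

The geometries come from B3LYP-D3(BJ)/def2-SVP and stay the same at both levels; the comparison is of electronic energies in the gas phase; by reaction energy is meant the difference between the separate, relaxed molecules of the two sides. From M06-2X/def2-TZVP to ωB97M-V/def2-TZVP this step's reaction energy goes from -15.0 kcal/mol to -15.9 kcal/mol; the shift is -0.9 kcal/mol. Over 71 counted steps of this class, the shift has its median at -1.1 kcal/mol; -1.4 kcal/mol to -0.8 kcal/mol holds eight of ten; this step is not among those counted; it lies inside that span. For a further step of this class, its reaction energy at M06-2X/def2-TZVP less 1.1 kcal/mol stands for the one at ωB97M-V/def2-TZVP, usually to within 0.3 kcal/mol (how far that span reaches from its median); what the margin covers is the shift's spread among the counted steps, not the error of either level. For this step the rule yields -15.0 kcal/mol less 1.1 kcal/mol, that is -16.1 kcal/mol; the value computed at ωB97M-V/def2-TZVP is -15.9 kcal/mol, 0.2 kcal/mol away, inside the margin; if the 1.1 kcal/mol is left out, the gap comes to 0.9 kcal/mol.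

How often such an estimate holds was counted on some computed cases of the class; for further cases it may hold less often.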